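`COC(=O)Oc1cccc(-[c:1]2[n:5][s:3][c:6](=O)[o:9]2)c1`

The bonds at stake are C1-O9 and S3-C6, and you find both in the five-membered ring on the left of `COC(=O)Oc1cccc(-[c:1]2[n:5][s:3][c:6](=O)[o:9]2)c1>>COC(=O)Oc1cccc([C:1]#[N+:5][S-:3])c1.O=[C:6]=[O:9]`. As drawn, from left to right, this step is a loss of carbon dioxide from a 1,3,4-oxathiazol-2-one to a nitrile sulfide. What is the one molecule on the left? Start at C1: it is bonded to a benzene ring, to N5 and to O9. N5 is bonded to S3, S3 to C6, and C6 to O9, which closes the ring. C6 also carries a carbonyl oxygen outside the ring. On the benzene ring, a methyl carbonate group stands meta to the carbon that bears C1.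

Which bonds are gone on the right? C1-O9 breaks and S3-C6 breaks, and the ring is cut into two pieces. Which bonds are new? You find no pair of atoms joined on the right that stood apart on the left. What you find instead are two bonds of changed drawn order. C1-N5 is drawn as a triple bond, and C6-O9 rises to a double bond.

And the two molecules on the right? One is the nitrile sulfide, where the aryl-bearing C1 is joined to N5 and N5 to S3. N5 has a formal positive charge, and S3, now terminal with N5 as its one neighbour, has a formal negative charge. The other is carbon dioxide, with C6 between O9 and the former carbonyl oxygen.

Electronic energies in the gas phase are used throughout; by reaction energy is meant the difference between the separate, relaxed molecules of the two sides; only the level of the energy changes: the geometries are those of B3LYP-D3(BJ)/def2-SVP. This step's reaction energy is 14.7 kcal/mol at B3LYP-D3(BJ)/def2-SVP and 22.2 kcal/mol at ωB97M-V/def2-TZVP: a shift of +7.5 kcal/mol. Among the 261 steps counted for this class, the median shift is +7.5 kcal/mol, with eight of ten between +6.1 kcal/mol and +9.0 kcal/mol; this step, one of those counted, lies inside that span. Given a further step of the class, its reaction energy at B3LYP-D3(BJ)/def2-SVP plus 7.5 kcal/mol stands for the one at ωB97M-V/def2-TZVP, allowing 1.5 kcal/mol, that span's farthest reach from its median; the margin is on the shift between the two levels alone, not on how accurate either level is. Worked on this step, 14.7 kcal/mol plus 7.5 kcal/mol makes 22.2 kcal/mol: the value at ωB97M-V/def2-TZVP, to the tenth.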